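`C[C:8](=[O:3])[N-:6][N+:5]#[C:7]c1ccccn1`

Notes to self, straight from the drawing. C8 carries a methyl group and the carbonyl oxygen O3, and it is bonded to N6; C7 carries a pyridine ring, attached through the ring carbon next to the pyridine nitrogen, and it is bonded to N5: `C[C:8](=[O:3])[N-:6][N+:5]#[C:7]c1ccccn1>>C[c:8]1[o:3][c:7](-c2ccccn2)[n:5][n:6]1`.

As drawn, from left to right, this step is a ring closure of an N-acyl nitrile imine to a 1,3,4-oxadiazole.

The reactant is an open chain with a formal minus charge on N6 and a formal plus charge on N5, and these two nitrogens stand side by side between the two carbons. Read along the chain, the atoms run O3, C8, N6, N5, C7. The methyl group hangs off one carbon of that chain and the pyridine ring off the other. O3 has C8 as its one neighbour. C7 has two neighbours, N5 and the pyridine carbon. N6 has C8 and N5.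

Now the bonds. C7-O3 is the new bond, and it joins the two ends of the chain. As drawn, one bond forms and none breaks; everything else is a change of order. Take the product written with two ring double bonds. C8-O3, the carbonyl double bond of the reactant, drops to a single bond. N6-C8, a single bond in the reactant, rises to a double bond. C7-N5, a triple bond in the reactant, drops to a double bond. The pyridine ring and the methyl group have no bond on this account.

What is new in the product, `C[c:8]1[n:6][n:5][c:7](-c2ccccn2)[o:3]1`, is a neutral five-membered ring of one oxygen, two nitrogens and two carbons, with the formal charges on N5 and N6 gone. C7 now bears O3 beside the pyridine ring.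

In this class one molecule passes through the saddle point; level, geometries and harmonic frequencies: B3LYP-D3(BJ)/def2-SVP; an ideal gas, 298.15 K, 1 atm; barriers count from the reactant at its lowest located minimum.

Added here are the changes in zero-point energy and thermal enthalpy and the entropy term, which is minus the temperature times the change in entropy.

A correction of +1.3 kcal/mol leads from 6.4 kcal/mol in electronic energy to 7.7 kcal/mol in free energy.

The entropy term alone comes to +2.2 kcal/mol: a single molecule keeps its translation and nearly all its rotation on the way to the saddle point.

97 reactions of the class are counted: their median correction is +0.8 kcal/mol, and four of five run from +0.4 kcal/mol to +1.4 kcal/mol; here it lies inside that range.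

Among these reactions a correction of +0.8 kcal/mol brought the electronic barrier to the one in free energy, within a margin of 0.6 kcal/mol, in at least four cases in five.

Here: 6.4 kcal/mol plus 0.8 kcal/mol makes 7.2 kcal/mol, against 7.7 kcal/mol computed: 0.5 kcal/mol apart, inside the margin.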